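The forecaster in this case could see the structures, the bonds that change, the level and the medium; it could see no number from the calculation. The drawn reaction is `C[N:2](C)[CH3:4].N/[N:9]=[CH:1]\N>>C[N:2](C)[CH:1](N)[N:9](N)[CH3:4]`. Here partner A is `N/[CH:1]=[N:9]\N`, which bears C1 and N9, and partner B is `C[N:2](C)[CH3:4]`, which bears N2 and C4. As drawn, N2 carries three methyl groups, and C4 belongs to one of them. In partner A, C1 and N9 share a double bond, and an amino group sits on each of these two atoms. No atom in either molecule carries a formal charge. The list of changes is short: N2-C1 and C4-N9 form, C4-N2 breaks, and C1-N9 drops to a single bond. In the product C1 is therefore bonded to three nitrogens, namely N2, N9 and the amino nitrogen, and N9 carries the methyl group with C4 beside its amino group. Two methyl groups stay on N2. What the structures leave open is how high the climb to that change lies, how long the changing bonds are at the saddle point, and where on the path that point falls.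

The forecaster pictured a single concerted event. It reasoned that N2 would attack C1 and push C4 across to N9. It reasoned that N9 would take up the electrons of the former double bond. The forecaster pictured C4, N2, C1 and N9 as a ring of four atoms in the transition state. It thought that the amino groups of partner A would make C1 a poor electrophile and N9 only an adequate acceptor of the methyl group. The forecaster argued that methyl transfer between neutral nitrogens should be intrinsically costly in so compact a ring. The forecaster inferred a single figure for the barrier from these points. The forecaster judged the overall change to be mildly favourable. It concluded that the transition state should lie near the middle of the path. The forecaster pictured the methyl group as shared between the two nitrogens. It expected both partial bonds to be stretched beyond a normal single bond. It expected C4-N2 to be somewhat shorter than C4-N9.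

The calculation comes next. Barriers are counted from the separated molecules; unless something else is named they are given in electronic energy, in the gas phase, at ωB97M-V/def2-TZVP//B3LYP-D3(BJ)/def2-SVP. The climb can be divided between the partners, with the interaction between them set against the cost of distorting each. The 70.4 kcal/mol of electronic energy to distort partner A, the 48.1 kcal/mol of electronic energy to distort partner B and the electronic interaction energy of -40.6 kcal/mol between them add up to the barrier of 77.9 kcal/mol in electronic energy above the separated molecules at B3LYP-D3(BJ)/def2-SVP in the gas phase. The electronic distortion energy of partner A at B3LYP-D3(BJ)/def2-SVP in the gas phase, 70.4 kcal/mol, is larger than that of partner B, 48.1 kcal/mol. The climb to the saddle point comes out as a barrier of 83.3 kcal/mol in electronic energy above the separated molecules at ωB97M-V/def2-TZVP//B3LYP-D3(BJ)/def2-SVP in the gas phase. The blind forecast of 45.0 kcal/mol for the barrier in electronic energy above the separated molecules at ωB97M-V/def2-TZVP//B3LYP-D3(BJ)/def2-SVP in the gas phase lies 38.3 kcal/mol under the calculated value.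

The two frontier-orbital pairings of the separated molecules can be set side by side. The gap from the HOMO of partner A to the LUMO of partner B at B3LYP-D3(BJ)/def2-SVP, 6.8 eV, and the gap from the HOMO of partner B to the LUMO of partner A at B3LYP-D3(BJ)/def2-SVP, 6.7 eV, are about the same.

The geometry of the saddle point is the next question, beginning with the bond that breaks. The path opens with a C4-N2 distance of 1.45 Å at the reactant end of the path and then reaches a C4-N2 distance of 1.98 Å at the transition state. The forecast of 2.05 Å for C4-N2 is 0.07 Å longer than the calculated value and counts as a hit. For the bond that C4 makes to N9, the path ends at a C4-N9 distance of 1.45 Å at the product end of the path and passes on the way through a C4-N9 distance of 2.34 Å at the transition state. The forecast of 2.15 Å for C4-N9 is 0.19 Å shorter than the calculated value. The new bond to C1 has an N2-C1 distance of 1.51 Å, and the product end of the path has an N2-C1 distance of 1.46 Å at the product end of the path.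

Distances alone leave open how far each bond has come. By bond order is meant the Wiberg bond order in the IAO basis, by charge the IAO charge, at B3LYP-D3(BJ)/def2-SVP. In these terms the saddle point holds N2-C1 with a bond order of 0.88 at the transition state, C4-N2 with a bond order of 0.47 and C4-N9 with a bond order of 0.35. The drawn double bond appears as C1-N9 with a bond order of 1.10. The path runs in one stage, and along the path N2-C1 changes before C4-N2. N2-C1 has made 90% of its change in bond order at the transition state. C4-N2 has made 54% of its change in bond order, and C4-N9 has made 34% of its change in bond order. The three forming and breaking bonds have made 59% of their change in bond order on average. The blind forecast that the transition state would be central holds: the saddle point is central.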